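On seeing the structures, the forecaster thought of a four-centre exchange in one go, with the hydroxyl oxygen handed across from one carbon to another. For my own reference, here is the labelled reaction: `[H]/N=[C:4](\C)[C:5](C)(C)[CH2:7][OH:9]>>C[C:5](C)=[CH2:7].[H]/N=[C:4](\C)[OH:9]`. The reactant is `[H]/N=[C:4](\C)[C:5](C)(C)[CH2:7][OH:9]`. The products are `C[C:5](C)=[CH2:7]` and `[H]/N=[C:4](\C)[OH:9]`. Reading the drawings: C4 is the imine carbon, C5 is the neighbouring carbon with two methyl groups, C7 is the methylene carbon, and O9 is the hydroxyl oxygen on C7. Between reactant and products C4-O9 forms. C5-C4 breaks. C7-O9 breaks. C5-C7 rises to a double bond. The four reacting atoms make a ring of four at the saddle point.

Now the forecaster's reasoning, kept short. The forecaster argued that a four-centre swap of two single bonds would be geometrically awkward, with orbital lobes that should line up poorly. It reasoned that partial positive charge would build on C5 and partial negative charge on O9. The forecaster thought the two methyl groups on C5 would steady that positive charge, and it thought an electrophilic C4 would help O9 attach. From these points the forecaster concluded that the barrier should be high but short of extreme. On geometry, the forecaster expected C5-C4 to be stretched a lot, since it thought this bond would carry the incipient cation at C5. It expected C7-O9 to be stretched to a lesser degree, since oxygen was pictured as bridging between C7 and C4. With breaking and forming bonds all pictured at about the middle of their change, the forecaster expected a central transition state.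

Next, the calculated geometry. The saddle point shows C4-O9 at 1.57 Å and C5-C4 at 1.87 Å and C7-O9 at 1.86 Å at the transition state. A note on definitions before anything else on bonding: bond orders are Wiberg bond orders in the IAO basis and charges are IAO charges, at B3LYP-D3(BJ)/def2-SVP on the data set's geometries. The two breaking bonds appear as C5-C4 with a bond order of 0.55 at the transition state and C7-O9 with a bond order of 0.47. The other two ring bonds appear as C4-O9 with a bond order of 0.70 and C5-C7 with a bond order of 1.21. On how far each has come: C4-O9 stands at 65% of its change in bond order, and C5-C4 stands at 43% of its change in bond order. For the third bond, C7-O9 stands at 53% of its change in bond order. For the overall picture, on average the three forming and breaking bonds stand at 54% of their change in bond order. The calculation also gives a synchronicity of 0.89 at the transition state. For the charges the calculation gives -0.05 e on C5 at the transition state and -0.46 e on O9.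

Then the energies, and their convention comes with them: the level is B3LYP-D3/TZVP in the gas phase and the energies are given in electronic energy, unless something else is named; a barrier is counted from the reactant as the data set optimised it on its own. The RGD1 data set reports no path followed from this saddle point at a DFT level; it assigned the saddle point to this reaction with a trained classifier; the energies, at B3LYP-D3/TZVP, are the set's own, and the bond orders and charges are ours, at B3LYP-D3(BJ)/def2-SVP on the set's geometries. The calculation gives a 71.8 kcal/mol barrier in electronic energy at B3LYP-D3/TZVP in the gas phase (above the reactant as the data set optimised it on its own). For the balance of the two sides it gives a reaction energy of 2.0 kcal/mol in electronic energy at B3LYP-D3/TZVP in the gas phase (between the molecules of the two sides, each as the data set optimised it on its own). For the back reaction it gives a 69.9 kcal/mol reverse barrier in electronic energy at B3LYP-D3/TZVP in the gas phase (above the separate products, each as the data set optimised it on its own).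

Verdicts, item by item. On the barrier: the blind forecast of 55.0 kcal/mol for the barrier in electronic energy at B3LYP-D3/TZVP in the gas phase (above the reactant as the data set optimised it on its own) lies 16.8 kcal/mol under the calculated value. On the carbon-carbon bond that breaks: the blind forecast of 2.15 Å for C5-C4 at the transition state is 0.28 Å longer than the calculated value. On the carbon-oxygen bond that breaks: the forecast of 1.95 Å for C7-O9 is 0.09 Å longer than the calculated value and counts as a hit. On the position of the saddle point: the blind forecast that the transition state would be central holds: the transition state is central.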